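Look at the reaction, `C[C:6](=[S:9])[O:4][c:7]1ccccc1Br>>C[C:6]([S:9][c:7]1ccccc1Br)=[O:4]`: the bond C7-S9 has to form and the bond C7-O4 has to break. As drawn, from left to right, this step is a 1,3 shift of an aryl group from oxygen to sulfur in O-aryl thiono compounds. Read the two sides with me. In the reactant C6 carries a methyl group, a double bond to S9 and a single bond to O4, and O4 is joined to C7 of the six-membered carbon ring. Where does the bromine stand? On the ring carbon next to C7, on both sides of the arrow. And what happens at C6? O4-C6 rises to a double bond and C6-S9 drops to a single bond, while the methyl group stays where it is.

How high is the saddle point between these two structures, and how far does that number differ from level to level? The saddle point and the minima on both sides were optimised at B3LYP-D3(BJ)/def2-SVP, and every other level you meet below is a single point on those geometries. Here the level is B3LYP-D3(BJ)/def2-SVP in the gas phase, energies are told in electronic energy and a barrier is measured from the reactant at its lowest located minimum, save where something else is named.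

So what does it cost you to cross the saddle point? Begin with the level of the optimisation, which gives a barrier of 41.5 kcal/mol at B3LYP-D3(BJ)/def2-SVP in the gas phase, in electronic energy, above the reactant at its lowest located minimum. The first single point brings a barrier of 41.6 kcal/mol at B3LYP/6-31G(d)//B3LYP-D3(BJ)/def2-SVP in the gas phase, in electronic energy, above the reactant at its lowest located minimum. Now keep the basis set of that single point, take another functional, and you arrive at a barrier of 47.5 kcal/mol at M06-2X/6-31G(d)//B3LYP-D3(BJ)/def2-SVP in the gas phase, in electronic energy, above the reactant at its lowest located minimum. Return to the basis set of the optimisation with a further functional, and you read a barrier of 45.7 kcal/mol at ωB97X-D/def2-SVP//B3LYP-D3(BJ)/def2-SVP in the gas phase, in electronic energy, above the reactant at its lowest located minimum. One level remains, with a basis set of its own, and it carries a barrier of 40.4 kcal/mol at PBE0-D3(BJ)/def2-TZVP//B3LYP-D3(BJ)/def2-SVP in the gas phase, in electronic energy, above the reactant at its lowest located minimum.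

Where does the product lie? Take the levels in the same order. The optimisation level has a -10.5 kcal/mol reaction energy at B3LYP-D3(BJ)/def2-SVP in the gas phase, in electronic energy, between the reactant and the product, each at its lowest located minimum. Next comes a -9.0 kcal/mol reaction energy at B3LYP/6-31G(d)//B3LYP-D3(BJ)/def2-SVP in the gas phase, in electronic energy, between the reactant and the product, each at its lowest located minimum. The third entry is a -7.8 kcal/mol reaction energy at M06-2X/6-31G(d)//B3LYP-D3(BJ)/def2-SVP in the gas phase, in electronic energy, between the reactant and the product, each at its lowest located minimum. The fourth level contributes a -9.8 kcal/mol reaction energy at ωB97X-D/def2-SVP//B3LYP-D3(BJ)/def2-SVP in the gas phase, in electronic energy, between the reactant and the product, each at its lowest located minimum. You close this round with a -12.9 kcal/mol reaction energy at PBE0-D3(BJ)/def2-TZVP//B3LYP-D3(BJ)/def2-SVP in the gas phase, in electronic energy, between the reactant and the product, each at its lowest located minimum.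

Back to the saddle point, then. How large is each shift? Begin with the single point you met first: set against B3LYP-D3(BJ)/def2-SVP, B3LYP/6-31G(d)//B3LYP-D3(BJ)/def2-SVP moves the barrier, counted from the reactant at its lowest located minimum, by 0.1 kcal/mol: the two values count as about the same; both barriers are in electronic energy in the gas phase. Then the second one: set against B3LYP-D3(BJ)/def2-SVP, M06-2X/6-31G(d)//B3LYP-D3(BJ)/def2-SVP raises the barrier, counted from the reactant at its lowest located minimum, by 6.0 kcal/mol; both barriers are in electronic energy in the gas phase. Now the third: set against B3LYP-D3(BJ)/def2-SVP, ωB97X-D/def2-SVP//B3LYP-D3(BJ)/def2-SVP raises the barrier, counted from the reactant at its lowest located minimum, by 4.2 kcal/mol; both barriers are in electronic energy in the gas phase. And the fourth: set against B3LYP-D3(BJ)/def2-SVP, PBE0-D3(BJ)/def2-TZVP//B3LYP-D3(BJ)/def2-SVP lowers the barrier, counted from the reactant at its lowest located minimum, by 1.1 kcal/mol; both barriers are in electronic energy in the gas phase.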